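The bonds to be made and broken stand in `O=[C:8]([CH:4]=[N+:5]=[N-:9])[CH2:1]COc1ccccc1>>[N:9]#[N:5].O=[C:8]=[CH:4][CH2:1]COc1ccccc1`: C1-C4 forms, C1-C8 breaks and C4-N5 breaks. As drawn, from left to right, this step is a Wolff rearrangement. The reactant is a diazo ketone. Its carbonyl carbon, C8, is bonded to the carbonyl oxygen, to the methylene carbon C1 and to the diazo carbon C4. C4 bears one hydrogen and is bonded to N5, which has the formal positive charge, and the terminal N9 has the formal negative charge. C1 bears two hydrogens and a further methylene group, and that methylene is linked through an ether oxygen to a phenyl ring. C1 passes from C8 to C4 and takes this chain with it. N5 departs with N9 as dinitrogen, and N5-N9 rises to a triple bond. The other product is a ketene, in which C8-C4 rises to a double bond. In the ketene, C8 has two neighbours, the oxygen and C4, and C4 bears its hydrogen and C1. Every barrier is taken from the reactant at its lowest located minimum; all barriers rest on electronic energies from B3LYP-D3(BJ)/def2-SVP; a solvent model enters by single points alone, on the geometries optimised in the gas phase. This step's barrier is 44.8 kcal/mol in a conductor-like polarizable continuum model of acetonitrile and 46.1 kcal/mol in the SMD (solvation model based on density) continuum model of acetonitrile, and the shift is +1.3 kcal/mol. Taking the 110 counted steps of the class together, the shifts centre on a median of +0.6 kcal/mol, with eight of ten inside +0.3 kcal/mol to +0.8 kcal/mol; this step, itself counted, lies above that span. When a further step of the class is taken up, add 0.6 kcal/mol to its barrier in the conductor-like model of acetonitrile to estimate the one in the SMD model of acetonitrile, plus or minus 0.3 kcal/mol (so far does the span reach from its median); no error of a continuum model is in that margin, only the spread of the shift. Taking this step as the case, 44.8 kcal/mol plus 0.6 kcal/mol is 45.4 kcal/mol; in the SMD model of acetonitrile the calculation finds 46.1 kcal/mol; the two lie 0.7 kcal/mol apart, outside the margin; had nothing been added, 1.3 kcal/mol would lie between the two. On the same geometries the more reliable ωB97M-V/def2-TZVP puts this step's gas-phase barrier 11.4 kcal/mol lower than B3LYP-D3(BJ)/def2-SVP does.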